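`O=[N+]([O-])[C:1]1=[C:9](C(F)(F)F)[O:10][C:7](=[O:8])[C:3]1=[O:5]>>[O+:8]#[C-:7].O=[N+]([O-])[C:1]([C:9](C(F)(F)F)=[O:10])=[C:3]=[O:5]`

`CC[C:1]1=[C:9](C(F)(F)F)[O:10][C:7](=[O:8])[C:3]1=[O:5]>>CC[C:1]([C:9](C(F)(F)F)=[O:10])=[C:3]=[O:5].[C-:7]#[O+:8]`

The pair shown is made of two reactions of a single class: from left to right as drawn, a loss of carbon monoxide from a furan-2,3-dione to an alpha-oxoketene each time.

The single change between the two structures is the group on C1: a nitro group in the nitro member, an ethyl group in the ethyl member. On the left-hand side of each reaction stands one molecule, a five-membered ring with one oxygen in it. Walking round that ring, I meet C1, C9, O10, C7 and C3, with O8 as the carbonyl oxygen on C7 and O5 as the carbonyl oxygen on C3. On the right-hand side stand two molecules: carbon monoxide, made of C7 and O8, and an open chain with a ketene end at C3 and O5 and a ketone at C9 and O10. In both members O10-C7 breaks and C7-C3 breaks. The right-hand side joins no pair of atoms that was unbonded on the left. O10-C9 rises to a double bond, and C3-C1 rises to a double bond. C1-C9 drops to a single bond, and C7-O8 rises to a triple bond. On both sides the changed group is bonded to C1, an atom whose bonds change through C3-C1 and C1-C9. C1 stands next to C3, one end of the broken C7-C3. The group is attached through its nitrogen in the nitro member and through its methylene carbon in the ethyl member.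

The four reaction energies are computed at B3LYP-D3(BJ)/def2-SVP for the gas phase; the same structures, optimised at B3LYP-D3(BJ)/def2-SVP, are used for both kinds of energy, and the harmonic frequencies come from that level; which member has the lower, that is the more negative, reaction energy is said only for differences above 1.0 kcal/mol; for both members the reaction energy is taken between the separate, relaxed molecules of the two sides, right-hand side less left-hand side; in the free energies the temperature is 298.15 K and each molecule is an ideal gas at 1 atm; both reactions split one molecule into two; the entropy gained with the new free motion enters only the free energy, with a minus sign.

In electronic energy the nitro member shows a reaction energy of 14.0 kcal/mol, the ethyl member one of 18.4 kcal/mol: the nitro member is lower in reaction energy by 4.4 kcal/mol.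

In free energy the reaction energy of the nitro member is -1.0 kcal/mol and that of the ethyl member 2.7 kcal/mol, so that the nitro member lies 3.7 kcal/mol lower.

Subtracting the nitro member's reaction energy from the ethyl member's gives the energy of a formal exchange: the ethyl member's reaction forwards, the nitro member's backwards.

As the kind of energy changes, the nitro member's reaction energy shifts by -15.0 kcal/mol, the ethyl member's by -15.7 kcal/mol: the difference goes from +4.4 kcal/mol to +3.7 kcal/mol, a change of 0.7 kcal/mol.

For this class the count runs over 341 pairs, which draw on 235 reactions: this change of the kind of energy shifts a reaction energy by 15.7 kcal/mol and the difference within a pair by 0.3 kcal/mol, median sizes; in eight pairs out of ten the difference changes by at most 0.6 kcal/mol; 196 pairs can be ranked in electronic energy, and in free energy the ranking is unchanged in 188, reversed in none and lost, as too close, in 8; that count includes this pair.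

Looking ahead to the next pair of this class, the difference in electronic energy serves as the estimate in free energy, to within 0.6 kcal/mol eight times out of ten; of the 196 ranked pairs the ranking survives in 188; single reaction energies are shifted at least twice as much, 15.7 kcal/mol against 0.3 kcal/mol in the median; whether the harmonic treatment is right in itself, these counts do not say.

For this pair the rule is off by 0.7 kcal/mol, a miss outside the 0.6 kcal/mol that covers eight pairs in ten; the ranking is the same both times: the nitro member lies lower in electronic energy and in free energy.

How often such an estimate holds was counted on some computed cases of the class; for further cases it may hold less often.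

The electronic reaction energies are better taken from ωB97M-V/def2-TZVP, which on the same geometries gives +6.5 kcal/mol for the nitro member and +11.7 kcal/mol for the ethyl member. In free energy that makes -4.0 kcal/mol for the ethyl member, which is downhill, not uphill.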